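The starting structure `c1coc([C@@H:5]([CH:8]=[CH2:1])[O:4][C:7]#[N:2])c1` carries three groups on one carbon. Besides its hydrogen, C5 holds a furan ring, attached through the ring carbon next to the ring oxygen. It also holds a vinyl group, made up of C8 and its terminal methylene C1, and the cyanate oxygen O4, which leads through C7 to the terminal nitrogen N2.

The drawn products show which bonds must change. N2-C1 forms and O4-C5 breaks, so the nitrogen ends up on the methylene carbon of the three-carbon chain. C5-C8 rises to a double bond and C8-C1 drops to a single bond. C7-O4 rises to a double bond, and N2-C7 goes from a triple to a double bond, which turns the cyanate into an isocyanate. The reacting atoms C1, C8, C5, O4, C7 and N2 form a ring of six atoms at the transition state.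

Both paths make and break these same bonds from the same reactant. They differ in the new C5-C8 double bond: one path ends in the E-alkene `O=C=NC/C=C/c1ccco1`, the other in the Z-alkene `O=C=NC/C=C\c1ccco1`.

The forecaster reasoned that the furan ring would sit pseudo-equatorial on the way to the E-alkene and pseudo-axial on the way to the Z-alkene. It judged that the axial placement would suffer from contact with the hydrogens on C8 and C1, though it was mistaken about the hydrogen on C8, which points away from a pseudo-axial furan ring. The flat furan ring was thought to keep this penalty small. It expected that conjugation between the furan ring and the forming C5-C8 double bond would be better in the geometry leading to the E-alkene. The forecaster thought that the linear cyanate group would not discriminate between the paths. It assumed that the electronic character of the step would be the same in both. The forecaster expected that the E-alkene path would have the lower barrier. It guessed a figure for the gap as well.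

Barriers are counted from the reactant at its lowest located minimum; unless something else is named they are given in electronic energy, in the gas phase, at ωB97M-V/def2-TZVP//B3LYP-D3(BJ)/def2-SVP. On the order of the two paths, the blind forecast that the E-alkene path would have the lower barrier holds: the barrier in electronic energy above the reactant at its lowest located minimum at ωB97M-V/def2-TZVP//B3LYP-D3(BJ)/def2-SVP in the gas phase on the E-alkene path, 12.3 kcal/mol, is lower than that on the Z-alkene path, 14.8 kcal/mol. The blind forecast of 2.0 kcal/mol for the gap by which the E-alkene path would lie below the other, both barriers taken in electronic energy above the reactant at its lowest located minimum at ωB97M-V/def2-TZVP//B3LYP-D3(BJ)/def2-SVP in the gas phase, came out 0.5 kcal/mol too small, which counts as a hit.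

In the calculation, the E-alkene path is favoured over the Z-alkene path, of the paths computed, and the barrier in electronic energy above the reactant at its lowest located minimum at ωB97M-V/def2-TZVP//B3LYP-D3(BJ)/def2-SVP in the gas phase of the Z-alkene path lies 2.5 kcal/mol above that of the E-alkene path.

For the saddle points, the bond orders are of Wiberg's kind, in the IAO basis and the charges are IAO charges, at B3LYP-D3(BJ)/def2-SVP. How far have the changing bonds come at these two structures? The transition state is early in both paths. The pair to compare is the breaking O4-C5 and the forming N2-C1. O4-C5 is further along than N2-C1 at the E-alkene transition state, and at the Z-alkene transition state, O4-C5 is further along than N2-C1. Set side by side, the two paths are about the same in the share of its change in bond order that N2-C1 has made, the share of its change in bond order that O4-C5 has made, the charge on N2, the charge on O4, the charge on C5 and the charge on C1, all at the transition state.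

For the two end points, the reaction energy in electronic energy between the separate, relaxed molecules of the two sides at ωB97M-V/def2-TZVP//B3LYP-D3(BJ)/def2-SVP in the gas phase on the E-alkene path, -31.8 kcal/mol, is lower than that on the Z-alkene path, -30.4 kcal/mol. A second pair of barriers remains: the barrier in electronic energy above the reactant at its lowest located minimum at B3LYP-D3(BJ)/def2-SVP in the gas phase on the E-alkene path, 6.6 kcal/mol, is lower than that on the Z-alkene path, 7.9 kcal/mol.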